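The forecaster had the drawn structures, the bonds that change, the level and the medium; it had no number from the calculation. The reaction as drawn is `[H]/N=[C:4](/C)[NH2:1].[H]/N=[CH:6]/[O:3]C>>[H]/N=[C:4](/C)[O:3]C.[H]/N=[CH:6]/[NH2:1]`. Partner A is `[H]/N=[CH:6]/[O:3]C`, which bears O3 and C6, and partner B is `[H]/N=[C:4](/C)[NH2:1]`, which bears N1 and C4.

Reading the drawing as a synthetic chemist would, C4 carries the methyl group, the imino nitrogen and the amino nitrogen N1. C6 carries one hydrogen, its own imino nitrogen and the methoxy oxygen O3. The amino group and the methoxy group trade places between the two carbons. C6-N1 forms, O3-C4 forms, C6-O3 breaks and C4-N1 breaks. At the transition state the reacting atoms make a ring of four atoms, with N1 and O3 each bridging the two carbons.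

The forecaster pictured a direct swap across that ring. The forecaster reasoned that each carbon would draw stabilisation from its own heteroatom. It reasoned that this donation would be lost on both sides while the new bonds were only partly made. The small ring should also hold the attacking lone pairs away from a good angle of approach. The forecaster concluded that the barrier from the complex of the two partners would stand above that of ordinary additions to imines. Both sides of the reaction would hold the same kinds of molecule, so the exchange should be close to balanced in energy. A balanced exchange should have a symmetric transition state. The forecaster expected the breaking bonds to be stretched about as far as the forming ones had been shortened. It expected the carbon-nitrogen and carbon-oxygen bonds that break to reach one common stretched length. It also expected the saddle point to sit centrally on the path.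

Now to the calculation and the height of the climb. Barriers are counted from the complex of the two partners; unless something else is named they are given in electronic energy, in the gas phase, at ωB97M-V/def2-TZVP//B3LYP-D3(BJ)/def2-SVP. A first number for the climb is a 54.3 kcal/mol barrier in electronic energy above the separated molecules at B3LYP-D3(BJ)/def2-SVP in the gas phase. Counted from the complex, the climb comes out as a 64.1 kcal/mol barrier in electronic energy above the complex of the two partners at ωB97M-V/def2-TZVP//B3LYP-D3(BJ)/def2-SVP in the gas phase. The blind forecast of 50.0 kcal/mol for the barrier in electronic energy above the complex of the two partners at ωB97M-V/def2-TZVP//B3LYP-D3(BJ)/def2-SVP in the gas phase was 14.1 kcal/mol too low.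

How is the cost of reshaping shared between the two molecules? The electronic distortion energy of partner B at B3LYP-D3(BJ)/def2-SVP in the gas phase, 22.6 kcal/mol, is smaller than that of partner A, 96.1 kcal/mol. Against those costs stands an electronic interaction energy of -64.5 kcal/mol between the two distorted partners at the transition state at B3LYP-D3(BJ)/def2-SVP in the gas phase.

Next come the bonds themselves, starting with the two that break. One begins with a C6-O3 distance of 1.33 Å at the reactant end of the path and stands at a C6-O3 distance of 2.01 Å at the transition state. The forecast of 1.95 Å for C6-O3 was 0.06 Å too short, which counts as a hit. The other begins with a C4-N1 distance of 1.39 Å at the reactant end of the path and stands at a C4-N1 distance of 1.58 Å at the transition state. The forecast of 1.95 Å for C4-N1 was 0.37 Å too long. The two new bonds show a C6-N1 distance of 1.49 Å and an O3-C4 distance of 1.95 Å. They end up as a C6-N1 distance of 1.35 Å at the product end of the path and an O3-C4 distance of 1.36 Å.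

Lengths alone leave open how far each bond has come. By bond order is meant the Wiberg bond order in the IAO basis, by charge the IAO charge, at B3LYP-D3(BJ)/def2-SVP. The two heteroatoms that change partners carry charge as well. The calculation has O3 with a charge of -0.32 e at the reactant end of the path, against O3 with a charge of -0.54 e at the transition state. For the other heteroatom it has N1 with a charge of -0.50 e at the reactant end of the path, against N1 with a charge of -0.24 e at the transition state.

Around C6, the optimised structure has a bond order of 0.89 for C6-N1 beside a bond order of 0.28 for C6-O3. Around C4 stand a bond order of 0.76 for C4-N1 and a bond order of 0.32 for O3-C4. C6-N1 stands at 70% of its change in bond order, and C6-O3 stands at 75% of its change in bond order. O3-C4 stands at 30% of its change in bond order, and C4-N1 stands at 34% of its change in bond order. Of the two breaking bonds, along the path C6-O3 changes before C4-N1. The four forming and breaking bonds have made 52% of their change in bond order on average at the transition state. The blind forecast that the transition state would be central holds: the transition state is central.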